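`C[c:6]1[n:3][n:2][cH:10][n:1][n:5]1.COC[C:11](C)=[CH2:9]>>COC[C@:11]1(C)[C@@H:10]2[N:2]=[N:3][C@@:6](C)([N:5]=[N:1]2)[CH2:9]1`

`C[c:6]1[n:3][n:2][cH:10][n:1][n:5]1.C[C:11](C)=[CH2:9]>>C[C@:6]12[N:3]=[N:2][C@H:10]([N:1]=[N:5]1)[C:11](C)(C)[CH2:9]2`

The two reactions shown share their class: either one, taken from left to right as drawn, is a Diels-Alder reaction of an azine with an alkene or allene.

One group separates the two: the methoxymethyl member has a methoxymethyl group on C11 of the alkene, and the methyl member has a methyl group there, which gives its C11 two methyl groups. On the left-hand side of each reaction stand two separate molecules: a six-membered ring of four nitrogens and two carbons, C6 and C10, with a methyl group on C6, and the alkene, whose double bond C9-C11 runs from the methylene end C9 to C11. On the right-hand side of each stands one bicyclic molecule. Two bonds form, C6-C9 and C10-C11. C9-C11 drops to a single bond. N3-N2 and N5-N1 each rise to a double bond. C6-N3, C6-N5, N1-C10 and N2-C10 each drop to a single bond. Three two-atom bridges now join C6 and C10: N3 and N2, N5 and N1, C9 and C11. The changed group sits on C11 on both sides, directly on an atom whose bonds change: on the left-hand side at one end of the double bond, on the right-hand side on the carbon bonded to C9 and C10. The oxygen of the methoxymethyl group stands further off, two bonds from C11.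

Which member has the lower, that is the more negative, reaction energy is said only for differences above 1.0 kcal/mol; only the kind of energy changes; level and medium stay B3LYP-D3(BJ)/def2-SVP and the gas phase; neither kind of energy has structures of its own: structures and harmonic frequencies are those of B3LYP-D3(BJ)/def2-SVP; either member's reaction energy is a difference between the separate, relaxed molecules of the two sides: right-hand side less left-hand side; free energy is meant at 298.15 K, with each molecule as an ideal gas at 1 atm; a product that is one molecule has less free motion than the two reactants had, and only the free energy counts that loss of entropy.

The reaction energies in electronic energy are -23.6 kcal/mol (the methoxymethyl member) and -21.1 kcal/mol (the methyl member): the methoxymethyl member is lower in reaction energy by 2.5 kcal/mol.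

For the reaction energy in free energy the calculation returns -2.3 kcal/mol for the methoxymethyl member and -1.4 kcal/mol for the methyl member; neither is named as the lower, since 0.9 kcal/mol is too close to call.

The difference, the methyl member's reaction energy less the methoxymethyl member's, is itself a reaction energy: that of a formal exchange, the methyl member's reaction run forwards and the methoxymethyl member's run backwards.

As the kind of energy changes, the methoxymethyl member's reaction energy shifts by +21.3 kcal/mol, the methyl member's by +19.7 kcal/mol; with its sign, the difference is +2.5 kcal/mol before and +0.9 kcal/mol after the change, 1.6 kcal/mol apart.

In this class, where 319 pairs of 277 reactions are counted, a reaction energy shifts by 18.9 kcal/mol in the median, a difference by 0.6 kcal/mol (sizes only); eight in ten differences change by 1.1 kcal/mol at most; 233 pairs can be ranked in electronic energy, and in free energy the ranking is unchanged in 213, reversed in none and lost, as too close, in 20; this pair is one of the pairs counted for the class.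

If a pair is a new one of this class, the difference in electronic energy is kept as the estimate in free energy, with 1.1 kcal/mol either way covering eight cases out of ten; of the 233 ranked pairs the ranking survives in 213; one reaction energy alone shifts by 18.9 kcal/mol in the median, at least double the 0.6 kcal/mol of a difference; the accuracy of the harmonic treatment is not what these counts test.

For this pair the rule is off by 1.6 kcal/mol, a miss outside the 1.1 kcal/mol that covers eight pairs in ten; and a ranking is possible in electronic energy (the methoxymethyl member lower) but not in free energy.

How often such an estimate holds was counted on some computed cases of the class; for further cases it may hold less often.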